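Let us begin with what stands on the board: `Fc1c(F)c(F)c(/[CH:2]=[S+:5]/[O-:4])c(F)c1F.C[C:7]#[C:1]Br>>C[C:7]1=[C:1](Br)[O:4][S:5][C@H:2]1c1c(F)c(F)c(F)c(F)c1F`. In `Fc1c(F)c(F)c(/[CH:2]=[S+:5]/[O-:4])c(F)c1F`, C2 carries one hydrogen and a pentafluorophenyl ring, and it is doubly bonded to S5. S5 bears O4, and the drawing puts a formal positive charge on S5 and a formal negative charge on O4. The other molecule, `C[C:7]#[C:1]Br`, is an alkyne: C7 bears a methyl group, C1 bears a bromine, and a triple bond joins the two. We have a chain of three atoms, C2, S5 and O4, and a pair of alkyne carbons to add it across.

The chain can add in two senses. On the bromo-bearing carbon at oxygen path, C2-C7 and O4-C1 form, giving `C[C:7]1=[C:1](Br)[O:4][S:5][C@H:2]1c1c(F)c(F)c(F)c(F)c1F`. On the bromo-bearing carbon at carbon path, C2-C1 and O4-C7 form, giving `CC1=C(Br)[C@H](c2c(F)c(F)c(F)c(F)c2F)SO1`. Each product is a ring of five atoms, and the two differ in which alkyne carbon lands on oxygen.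

What would someone say from the structures alone? The forecaster reasoned that O4 would hold most of the negative charge. The forecaster reasoned that the positive sulfur and the fluorinated ring would make C2 electrophilic. The forecaster reasoned that the bromine would push electron density toward C7, and that C1 would be the electron-poor end. The forecaster argued that opposite poles should pair, with O4 seeking C1 and C2 seeking C7. The forecaster thought that bromine on the carbon bonding to C2 would press against the pentafluorophenyl ring, and that the methyl group would tolerate that place far better. The forecaster expected that the bromo-bearing carbon at oxygen path would have the lower barrier, and that a definite gap would separate the two paths.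

Unless something else is named, an energy here is an electronic energy at ωB97M-V/def2-TZVP on geometries from B3LYP-D3(BJ)/def2-SVP in the gas phase, and a barrier is counted from the separated molecules. The blind forecast that the bromo-bearing carbon at oxygen path would have the lower barrier does not hold: the barrier in electronic energy above the separated molecules at ωB97M-V/def2-TZVP//B3LYP-D3(BJ)/def2-SVP in the gas phase on the bromo-bearing carbon at oxygen path, 22.7 kcal/mol, is higher than that on the bromo-bearing carbon at carbon path, 18.9 kcal/mol. On the size of the gap, the blind forecast of 3.0 kcal/mol for the gap by which the bromo-bearing carbon at oxygen path would lie below the other, both barriers taken in electronic energy above the separated molecules at ωB97M-V/def2-TZVP//B3LYP-D3(BJ)/def2-SVP in the gas phase, came out 6.8 kcal/mol too large.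

Now we set the two saddle points side by side. Of the two, the bromo-bearing carbon at carbon path is favoured over the bromo-bearing carbon at oxygen path, of the paths computed. In the calculation, the barrier in electronic energy above the separated molecules at ωB97M-V/def2-TZVP//B3LYP-D3(BJ)/def2-SVP in the gas phase of the bromo-bearing carbon at carbon path lies 3.8 kcal/mol below that of the bromo-bearing carbon at oxygen path.

Before we look inside these structures, we need our yardsticks: bond orders are Wiberg bond orders in the IAO basis and charges are IAO charges, at B3LYP-D3(BJ)/def2-SVP. The transition state is early in both paths. We take the new bonds one path at a time. C2-C7 stands at 30% of its change in bond order at the transition state of the bromo-bearing carbon at oxygen path, and O4-C1 stands at 29% of its change in bond order. C2-C7 and O4-C1 are about equally far along at the transition state of the bromo-bearing carbon at oxygen path. Turning to the rival, C2-C1 stands at 30% of its change in bond order at the transition state of the bromo-bearing carbon at carbon path, and O4-C7 stands at 26% of its change in bond order. C2-C1 and O4-C7 are about equally far along at the transition state of the bromo-bearing carbon at carbon path.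

Next we ask about the atoms themselves, starting from the carbon that bears the fluorinated ring. The charge on C2 at the transition state of the bromo-bearing carbon at oxygen path, -0.30 e, and that at the transition state of the bromo-bearing carbon at carbon path, -0.29 e, are about the same. Around the forming ring, we read -0.67 e on O4 at the transition state of the bromo-bearing carbon at oxygen path, -0.11 e on C1 and -0.08 e on C7. Its rival has -0.69 e on O4 at the transition state of the bromo-bearing carbon at carbon path, 0.07 e on C7 and -0.24 e on C1.

Now the two products. For these rings, the reaction energy in electronic energy between the separate, relaxed molecules of the two sides at ωB97M-V/def2-TZVP//B3LYP-D3(BJ)/def2-SVP in the gas phase on the bromo-bearing carbon at carbon path, -58.5 kcal/mol, is lower than that on the bromo-bearing carbon at oxygen path, -54.9 kcal/mol. One more comparison belongs on the board: the barrier in electronic energy above the separated molecules at B3LYP-D3(BJ)/def2-SVP in the gas phase on the bromo-bearing carbon at oxygen path, 12.6 kcal/mol, is higher than that on the bromo-bearing carbon at carbon path, 9.0 kcal/mol.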